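`C[S@@:2](=[O:1])[C:8](C)(CCC(F)(F)F)[CH3:6]>>C[S:2][OH:1].C[C:8](CCC(F)(F)F)=[CH2:6]`

`COCCC[C:8](C)([CH3:6])[S@:2](C)=[O:1]>>COCCC[C:8](C)=[CH2:6].C[S:2][OH:1]`

The two reactions drawn here belong to one class: read from left to right, each is a sulfoxide syn elimination.

The trifluoromethyl member and the methoxymethyl member share one reacting core. Each starting molecule is a sulfoxide: sulfur S2 carries a methyl group, the oxygen O1 and the carbon C8. C8 carries S2, two methyl groups and one open chain, and C6 is one of those two methyl carbons. In both reactions the oxygen O1 takes the hydrogen H6 from C6: H6-O1 forms and H6-C6 breaks. In the same step C8-S2 breaks, S2-O1 drops to a single bond and C6-C8 rises to a double bond. The chain on C8 opens with two methylene groups in both members, and the one change stands at their far end. There the trifluoromethyl member carries a trifluoromethyl group and the methoxymethyl member a methoxymethyl group. That group sits away from the reacting atoms: two methylene carbons stand between it and C8. Each reaction gives two products. One is common to both members: S2 keeps its methyl group and stays bonded to O1, which now bears the former H6. The other is an alkene with its double bond between C6 and C8, and C8 keeps one methyl group and the chain with the changed group at its end.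

At 1.0 kcal/mol or less a gap counts as too close to call; the level and the medium stay the same throughout: B3LYP-D3(BJ)/def2-SVP, in the gas phase; no structure is optimised anew for the other kind of energy: geometries and harmonic frequencies are those of B3LYP-D3(BJ)/def2-SVP; either member's barrier starts from the reactant at its lowest located minimum; 298.15 K and 1 atm, ideal gas, are the conditions of the free energies.

In electronic energy the calculation gives 22.6 kcal/mol for the trifluoromethyl member and 26.3 kcal/mol for the methoxymethyl member: the trifluoromethyl member has the lower barrier, by 3.7 kcal/mol.

In free energy the barrier is 18.1 kcal/mol for the trifluoromethyl member and 19.6 kcal/mol for the methoxymethyl member; the gap is 1.5 kcal/mol, and the lower barrier is the trifluoromethyl member's.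

The trifluoromethyl member's barrier moves by -4.5 kcal/mol from electronic energy to free energy, the methoxymethyl member's by -6.7 kcal/mol; the gap between the two, counted as the methoxymethyl member's barrier less the trifluoromethyl member's, changes from +3.7 kcal/mol to +1.5 kcal/mol, by 2.2 kcal/mol.

Across 71 counted pairs of 85 reactions in this class, the median size of a barrier's move is 4.3 kcal/mol, that of a gap's move 0.6 kcal/mol; 1.4 kcal/mol or less is the move of eight gaps in ten; of the 41 pairs whose gap is called in electronic energy, the order in free energy is the same in 33, the reverse in none and too close to call in 8; this pair is one of those counted.

Where a further pair of the class comes in, take the gap in electronic energy as the estimate of the gap in free energy, usually to within 1.4 kcal/mol; the barriers themselves move at least twice as far: 4.3 kcal/mol in the median against 0.6 kcal/mol; these numbers leave aside how near the harmonic treatment comes to the truth.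

The gap of this pair moves by 2.2 kcal/mol, which lies beyond the 1.4 kcal/mol that covers eight cases of ten; the order of the two holds, with the trifluoromethyl member the lower in electronic energy as in free energy.

How often such an estimate holds was counted on some computed cases of the class; for further cases it may hold less often.

Outside that comparison, on the same geometries, the more reliable ωB97M-V/def2-TZVP gives electronic barriers of 34.5 kcal/mol for the trifluoromethyl member and 36.3 kcal/mol for the methoxymethyl member. In free energy, by the same corrections as above, they become 30.0 kcal/mol for the trifluoromethyl member and 29.6 kcal/mol for the methoxymethyl member, so there the two barriers are too close to rank.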